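At the reactant end of the path the molecule is still the aryl ether `C/[CH:8]=[CH:3]/[CH2:2][O:4][c:6]1cc[c:5](C(F)F)[cH:9][cH:7]1`: a benzene ring that carries a difluoromethyl group at C5 and, across the ring from it, the oxygen O4 at C6. O4 is bound to the methylene carbon C2, C2 to C3, and C3 is joined by a double bond to C8, which bears a methyl group. C7 is the ring carbon next to C6, and it still holds its hydrogen. The product is `C[C@H:8]([CH:3]=[CH2:2])[C@@H:7]1[C:6](=[O:4])C=C[C:5](C(F)F)=[CH:9]1`, a cyclohexadienone with two new stereocentres at C7 and C8.

Comparing the two drawings gives the list of changes. C7-C8 forms, and O4-C2 breaks. C6-O4 rises to a double bond, and so does C2-C3, while C3-C8 drops to a single bond. The atoms O4, C2, C3, C8, C7 and C6 make up the six-membered ring of the transition state, which has the boat shape in the calculation. The changes at C7-C9 and C9-C5 reach beyond that ring into the carbocycle.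

The drawings leave several matters open. Do the carbon-oxygen bond and the new carbon-carbon bond change together or one after the other? Where on the path does the transition state lie? How high is the barrier?

Two conventions are needed to follow the path. For the bonds, by bond order is meant the Wiberg bond order in the IAO basis, by charge the IAO charge. For the energies, barriers are counted from the minimum at the reactant end of the path; unless something else is named they are given in electronic energy, in the gas phase, at B3LYP-D3(BJ)/def2-SVP.

The place to look is the pair of contacts that close the six-membered ring, O4 to C2 on one side and C7 to C8 on the other. Near the middle of the path, at 51% of the stretch of the path in which the bonds change the electronic energy at B3LYP-D3(BJ)/def2-SVP in the gas phase is 34.8 kcal/mol above the minimum at the reactant end of the path, with C7-C8 at 2.41 Å (bond order 0.25), O4-C2 at 2.28 Å (0.23). As to the location of the saddle point, the transition state lies at 59% of the stretch of the path in which the bonds change.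

What remains of the ether linkage beyond the saddle point, and how close have C7 and C8 come there? On the product side, at 75% of the stretch of the path in which the bonds change the electronic energy at B3LYP-D3(BJ)/def2-SVP in the gas phase is 33.4 kcal/mol above the minimum at the reactant end of the path, with C7-C8 at 2.06 Å (bond order 0.55), O4-C2 at 2.52 Å (0.07).

The question of sequence has a direct answer from the bond orders followed through the whole stretch: along the path C7-C8 lags behind O4-C2.

There remains the height of the climb. The path itself yields a 35.2 kcal/mol barrier in electronic energy above the minimum at the reactant end of the path at B3LYP-D3(BJ)/def2-SVP in the gas phase. A single-point evaluation on the same geometries gives a 42.6 kcal/mol barrier in electronic energy above the minimum at the reactant end of the path at ωB97M-V/def2-TZVP//B3LYP-D3(BJ)/def2-SVP in the gas phase.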